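The forecaster could see the two structures and the bonds that change. It could also see the level and the medium. It could see no number of the calculation.

What is the step? As drawn, it reads `CC[S:4][O:8][CH2:7][C:9]#[C:3]C#N>>CC[S@@:4](=[O:8])[C:3](C#N)=[C:9]=[CH2:7]`.

The step drawn here, read from left to right, is a [2,3]-sigmatropic rearrangement of a propargylic sulfenate to an allenyl sulfoxide.

In the reactant, S4 carries the ethyl group and is joined to O8. O8 is joined to the methylene carbon C7, and C7 is joined to C9. C9 is triply bonded to C3, which carries the cyano group. In the product, S4 is joined to C3 and double-bonded to O8, and C3, C9 and C7 make up the allene. So C3-S4 forms and C7-O8 breaks. As drawn, O8-S4 rises to a double bond and C9-C7 rises to a double bond. The bond C3-C9 goes from a triple bond to a double bond.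

What barrier should such a step have? The forecaster pictured the sulfur lone pair as the nucleophilic end attacking C3. It reasoned that the cyano group on C3 would stabilize the partial negative charge building there. It thought that the oxygen leaving C7 would keep the electrons it already largely owned. It also thought that the ethyl group would make sulfur a slightly better nucleophile. The forecaster expected these substituents to lower the barrier relative to an unsubstituted propargyl sulfenate.

What should the transition state look like? The forecaster reasoned that a weak sulfur-oxygen single bond and an alkyne would give way to a strong sulfur-oxygen double bond and an allene conjugated with the cyano group. It concluded that the step should run strongly downhill. It reasoned that such a step should have an early transition state, one resembling the reactant. The forecaster expected a forming C3-S4 bond that was still long. It expected a breaking C7-O8 bond that was only moderately stretched.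

How high is the climb, and where does the step end? Energies are given in electronic energy with zero-point energy at ωB97X-D/def2-SVP//B3LYP-D3(BJ)/def2-SVP in the gas phase and a barrier is counted from the reactant at its lowest located minimum, unless something else is named. Between the two ends of the step stands a 6.0 kcal/mol reaction energy between the reactant and the product, each at its lowest located minimum, in electronic energy with zero-point energy at ωB97X-D/def2-SVP//B3LYP-D3(BJ)/def2-SVP in the gas phase. For the climb itself the calculation finds a barrier that comes to 24.7 kcal/mol above the reactant at its lowest located minimum, in electronic energy with zero-point energy at ωB97X-D/def2-SVP//B3LYP-D3(BJ)/def2-SVP in the gas phase. The blind forecast of 14.0 kcal/mol for the barrier in electronic energy with zero-point energy above the reactant at its lowest located minimum at ωB97X-D/def2-SVP//B3LYP-D3(BJ)/def2-SVP in the gas phase came out 10.7 kcal/mol too low.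

What does the saddle point look like? The optimised structure has a single imaginary frequency of 297i cm-1, and the reacting atoms form a ring of five atoms.

Now the forming bond. Its path runs to a C3-S4 distance of 1.89 Å at the product end of the path, and the saddle-point structure has a C3-S4 distance of 2.30 Å at the transition state. The forecast of 2.35 Å for C3-S4 came out 0.05 Å too long, which counts as a hit.

Next, the breaking bond. The path starts from a C7-O8 distance of 1.42 Å at the reactant end of the path, and the saddle-point structure has a C7-O8 distance of 1.90 Å at the transition state. The forecast of 1.90 Å for C7-O8 came out exactly right, which counts as a hit.

How far have the bonds come? By bond order is meant the Wiberg bond order in the IAO basis, by charge the IAO charge, at B3LYP-D3(BJ)/def2-SVP. The saddle-point structure has a bond order of 0.39 for C3-S4 at the transition state and a bond order of 0.47 for C7-O8. Elsewhere in the ring stand a bond order of 1.44 for C9-C7, a bond order of 1.15 for O8-S4 and a bond order of 2.17 for C3-C9. S4 carries 0.31 e on S4 at the reactant end of the path, then 0.71 e on S4 at the transition state. O8 carries -0.49 e on O8 at the reactant end of the path, then -0.64 e on O8 at the transition state.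

C3-S4 has covered 53% of the way to its product bond order, and C7-O8 has covered 52% of the way to its product bond order. The two forming and breaking bonds have made 52% of their change in bond order on average. The structure has a synchronicity of 0.99 at the transition state. Of the stretching of the two forming and breaking bonds in the imaginary mode, C7-O8 makes up 74%. Along the path the bonds change in one stage. At the transition state, C3-S4 and C7-O8 are about equally far along.

The blind forecast that the transition state would be early does not hold: this is a central transition state. The def2-SVP basis is too small for the bonds of oxidised sulfur. On the same geometries the more reliable ωB97M-V/def2-TZVP puts this step's barrier 5.6 kcal/mol lower than ωB97X-D/def2-SVP does. For steps of this kind ωB97M-V/def2-TZVP puts the reaction energy about 10 kcal/mol lower than ωB97X-D/def2-SVP does, which would make it about -4 kcal/mol with zero-point energy for this step. With zero-point energy the step is therefore downhill, not uphill.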